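In the nitrile imine `C[N-:3][N+:9]#[C:1]C(F)(F)F`, a methyl group sits on N3, which carries the formal negative charge, and a trifluoromethyl group sits on C1, the carbon bonded to N9, which carries the formal positive charge. The alkene `N#CC[CH:4]=[CH2:8]` has a cyanomethyl group on C4 and two hydrogens on its terminal carbon C8. The product as drawn is `C[N:3]1[N:9]=[C:1](C(F)(F)F)[C@H:4](CC#N)[CH2:8]1`.

As drawn, from left to right, this step is a 1,3-dipolar cycloaddition of a nitrile imine to an alkene.

Two bonds form: C1-C4 joins the carbon bearing the trifluoromethyl group to the substituted alkene carbon, and N3-C8 joins the methylated nitrogen to the methylene end of the alkene. C1-N9 drops to a double bond, and C4-C8 drops to a single bond. The atoms N3, N9, C1, C4 and C8 make up the five-membered ring of the product, a molecule drawn with no formal charges. N3 is bonded there to the methyl carbon, N9 and C8. C4 is a stereocentre, bonded to C1, C8, one hydrogen and the cyanomethyl group.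

Barriers are told in electronic energy, at B3LYP-D3(BJ)/def2-SVP; a barrier is counted from the separated molecules; no structure was relaxed in a solvent model: each such model acts on the gas-phase geometries as they are. For this step a barrier of 2.4 kcal/mol in the gas phase stands beside one of 4.1 kcal/mol in a conductor-like polarizable continuum model of acetonitrile: a change of +1.7 kcal/mol. Taking the 217 counted steps of the class together, the barrier shifts by a median of +2.2 kcal/mol, in eight of ten steps by +1.4 kcal/mol to +3.0 kcal/mol; this step, itself counted, lies within that span. Should a further step of the class come up, add 2.2 kcal/mol to its barrier in the gas phase to estimate the one in the conductor-like model of acetonitrile; the margin on that is 0.8 kcal/mol, the farthest that the span runs from its median; the margin takes up the spread of the shift: how near a continuum model comes to a real solvent is another matter. Carried out on this step, the rule gives 2.4 kcal/mol plus 2.2 kcal/mol, that is 4.6 kcal/mol; in the conductor-like model of acetonitrile the calculation finds 4.1 kcal/mol; the gap, 0.5 kcal/mol, lies inside the margin; the barrier in the gas phase, left as it is, lies 1.7 kcal/mol from the value computed in the conductor-like model of acetonitrile.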